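I start with what is drawn. The diene of the chloro member is `C/[CH:7]=[CH:5]/[CH:2]=[CH:9]/Cl`, and that of the cyano member is `C/[CH:7]=[CH:5]/[CH:2]=[CH:9]/C#N`. The partner in both is `FC(F)(F)[CH:8]=[O:4]`. C7 carries a methyl group. C8 carries the trifluoromethyl group. C9 carries the one group that varies, chlorine or cyano. Two new bonds are drawn: C7-C8 forms and C9-O4 forms. That gives a dihydropyran ring, `C[C@H:7]1[CH:5]=[CH:2][C@@H:9](Cl)[O:4][C@@H:8]1C(F)(F)F` for the chloro member and `C[C@H:7]1[CH:5]=[CH:2][C@@H:9](C#N)[O:4][C@@H:8]1C(F)(F)F` for the cyano member. I note where the change sits: directly on C9, an atom that takes a new bond to oxygen. Everything else is the same in the two reactions, and both go through the exo arrangement with six reacting atoms in a ring.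

Before any number, I go through what one would expect from the structures alone. The forecaster reasoned that the trifluoromethyl group makes the aldehyde electron-poor, so the diene should act as the electron-rich partner. It reasoned that positive character would develop on C9 on the way to the ring. A chlorine there was expected to donate a lone pair toward that carbon, and its effect on the donor ability of the diene was expected to be mild. The forecaster thought the cyano group would pull density out of the diene by conjugation, and that it would destabilise positive character on its own carbon. The forecaster expected the chloro member to have the lower barrier.

Now I need energies, and I fix the convention once: unless something else is named, an energy here is an electronic energy at ωB97M-V/def2-TZVP on geometries from B3LYP-D3(BJ)/def2-SVP in the gas phase, and a barrier is counted from the separated molecules. On which member comes out where, the blind forecast that the chloro member would have the lower barrier holds: the barrier in electronic energy above the separated molecules at ωB97M-V/def2-TZVP//B3LYP-D3(BJ)/def2-SVP in the gas phase for the chloro member, 19.6 kcal/mol, is lower than that for the cyano member, 24.6 kcal/mol. Stated as one difference, the barrier in electronic energy above the separated molecules at ωB97M-V/def2-TZVP//B3LYP-D3(BJ)/def2-SVP in the gas phase of the chloro member lies 5.0 kcal/mol below that of the cyano member. As for the size of that gap, the blind forecast of 4.0 kcal/mol for the gap by which the chloro member would lie below the other, both barriers taken in electronic energy above the separated molecules at ωB97M-V/def2-TZVP//B3LYP-D3(BJ)/def2-SVP in the gas phase, came out 1.0 kcal/mol too small, which counts as a hit.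

Next I look at each transition state. One convention again: by bond order is meant the Wiberg bond order in the IAO basis, by charge the IAO charge, at B3LYP-D3(BJ)/def2-SVP. I begin with what the two members share. The two members are about the same in the mean share of their change in bond order that the two forming bonds have made, the charge on C7, the charge on C8 and the charge on O4, all at the transition state. That leaves C9 itself, the atom that bears the varied group. There the calculation finds that the charge on C9 at the transition state of the cyano member, -0.04 e, is more negative than that at the transition state of the chloro member, -0.01 e. Then I ask how evenly the six bonds change. The synchronicity at the transition state of the cyano member, 0.87, is larger than that at the transition state of the chloro member, 0.80.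

Where does each step end? For the products, the reaction energy in electronic energy between the separate, relaxed molecules of the two sides at ωB97M-V/def2-TZVP//B3LYP-D3(BJ)/def2-SVP in the gas phase for the chloro member, -37.5 kcal/mol, is lower than that for the cyano member, -27.5 kcal/mol.

One check remains, the barriers at the level of the geometries. There the barrier in electronic energy above the separated molecules at B3LYP-D3(BJ)/def2-SVP in the gas phase for the cyano member, 17.9 kcal/mol, is higher than that for the chloro member, 12.8 kcal/mol.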